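Let us begin where the forecaster began: it could see the structures, the bonds that change, the level, the medium and the question, and it could see no number from the calculation. You are in the same seat now.

Look at the reaction as drawn: `C[N+:3](=[CH2:4])[CH2-:8].N#CC[CH:5]=[CH2:1]>>C[N:3]1[CH2:4][CH2:1][C@@H:5](CC#N)[CH2:8]1`.

As drawn, from left to right, this step is a 1,3-dipolar cycloaddition of an azomethine ylide to an alkene.

Partner A is `[CH2:4]=[N+:3]([CH2-:8])C`, which bears N3, C4 and C8, and partner B is `[CH2:1]=[CH:5]CC#N`, which bears C1 and C5.

What can you read straight off these drawings? In partner A, N3 carries a methyl group and a formal positive charge, and it is double-bonded to C4, while C8 carries the formal negative charge. In partner B, C1 is the terminal carbon of the double bond, and C5 bears the cyanomethyl group. The cyano group stands one carbon away from that double bond. Which bonds have to change? C4-C1 forms, C8-C5 forms, and a ring of five atoms closes. C1-C5 drops to a single bond, and C4-N3 drops to a single bond as well.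

How would you reason from there? The forecaster reasoned that the filled frontier orbital of partner A should lie high in energy. It concluded that partner A would act as the electron-rich partner and partner B as the acceptor. The forecaster judged that the remote cyano group could offer only a weak inductive pull. A near-unactivated terminal alkene was the expected result. The forecaster reasoned that a reactive ylide should still add to such a plain alkene, and it guessed a definite value for the barrier.

What about the two new bonds? The forecaster reasoned that they should be of similar length because the two ends of partner A are alike. It expected C8-C5 to be somewhat longer than C4-C1 because of the cyanomethyl group on C5, and it guessed a separate length for each. The forecaster expected an early transition state because the step should release a great deal of energy.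

Now open the calculation, and take the energies to begin with. Here the level is ωB97M-V/def2-TZVP//B3LYP-D3(BJ)/def2-SVP in the gas phase, energies are told in electronic energy and a barrier is measured from the separated molecules, save where something else is named.

What does the whole step deliver? The two sides are separated by a reaction energy of -75.8 kcal/mol between the separate, relaxed molecules of the two sides, in electronic energy at ωB97M-V/def2-TZVP//B3LYP-D3(BJ)/def2-SVP in the gas phase.

How high is the saddle point? The calculation gives a barrier of 3.3 kcal/mol above the complex of the two partners, in electronic energy at ωB97M-V/def2-TZVP//B3LYP-D3(BJ)/def2-SVP in the gas phase.

The same saddle point has a barrier of -3.0 kcal/mol above the separated molecules, in electronic energy at ωB97M-V/def2-TZVP//B3LYP-D3(BJ)/def2-SVP in the gas phase.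

The blind forecast of 13.0 kcal/mol for the barrier in electronic energy above the separated molecules at ωB97M-V/def2-TZVP//B3LYP-D3(BJ)/def2-SVP in the gas phase proved 16.0 kcal/mol too high.

The separated molecules first bind to a complex that lies 6.3 kcal/mol below them; the saddle point lies above that complex and below the separated molecules: hence the minus sign.

What does it cost to bring each partner into its saddle-point geometry? For that you have an electronic distortion energy of partner A of 5.2 kcal/mol at B3LYP-D3(BJ)/def2-SVP in the gas phase.

Beside it stands an electronic distortion energy of partner B of 4.9 kcal/mol at B3LYP-D3(BJ)/def2-SVP in the gas phase.

And what do the two distorted partners do for each other? Between them the calculation finds an electronic interaction energy of -16.9 kcal/mol between the two distorted partners at the transition state at B3LYP-D3(BJ)/def2-SVP in the gas phase.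

Now look at the saddle point itself, which has a single imaginary frequency of 262i cm-1. How long are the forming bonds there? The optimised structure has C4-C1 measuring 2.47 Å at the transition state. The forecast of 2.20 Å for C4-C1 proved 0.27 Å too short.

Turn to the other forming bond, and you find C8-C5 measuring 2.51 Å. The forecast of 2.30 Å for C8-C5 proved 0.21 Å too short.

For scale, compare the finished ring, with C4-C1 measuring 1.54 Å at the product end of the path and C8-C5 measuring 1.57 Å.

What remains is the look of the transition state. By bond order is meant the Wiberg bond order in the IAO basis, by charge the IAO charge, at B3LYP-D3(BJ)/def2-SVP.

The forming bonds show a bond order of 0.26 for C4-C1 at the transition state and a bond order of 0.24 for C8-C5. The three bonds on the other side of the ledger show a bond order of 1.35 for C4-N3, a bond order of 1.68 for C1-C5 and a bond order of 1.34 for N3-C8.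

How does the path run? Along the path the bonds change in one stage.

How far have the new bonds come at the saddle point? C4-C1 stands at 22% of its change in bond order at the transition state, and C8-C5 stands at 20% of its change in bond order. C4-C1 and C8-C5 are about equally far along at the transition state. The two forming bonds have made 21% of their change in bond order on average at the transition state.

The blind forecast that the transition state would be early holds: this is an early transition state.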